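Notes to self, reading the groups off the drawing: `C[N+:9](=[CH2:1])[N-:2]C(=O)C(F)(F)F.C/[CH:8]=[CH:6]\CC#N>>C[N:9]1[CH2:1][C@H:6](CC#N)[C@H:8](C)[N:2]1C(=O)C(F)(F)F`. As drawn, from left to right, this step is a 1,3-dipolar cycloaddition of an azomethine imine to an alkene. In the azomethine imine, C1 is a methylene end with two hydrogens, double-bonded to N9. N9 is the middle atom: it bears a methyl group and a formal plus charge, and it is bonded to N2. N2 bears a formal minus charge and a trifluoroacetyl group, attached through the carbonyl carbon; the three fluorines sit on the carbon next to that carbonyl. In the alkene, C6 and C8 are the two doubly bonded carbons, each with one hydrogen, and the double bond is drawn cis. C8 bears a methyl group. C6 bears a cyanomethyl group, a methylene carrying the cyano group. Two bonds form: C1-C6 joins the methylene end to the alkene carbon with the cyanomethyl group, and N2-C8 joins the acylated nitrogen to the carbon with the methyl group. C1-N9 drops to a single bond, and C6-C8 drops to a single bond. The product is a five-membered ring made of N9, C1, C6, C8 and N2. Neither nitrogen carries a formal charge in it, and C6 and C8 are neighbouring stereocentres. The barriers told here are electronic energies, all at B3LYP-D3(BJ)/def2-SVP; the structures are the gas-phase ones throughout, and a solvent model is laid on them in single-point calculations; each barrier stands above the separated molecules. The barrier of this step is 3.1 kcal/mol in the gas phase, 6.6 kcal/mol in a conductor-like polarizable continuum model of acetonitrile: a change of +3.5 kcal/mol. Among the steps counted for the class, 221 in all, the barrier shifts by a median of +3.0 kcal/mol, in eight of ten steps by +1.4 kcal/mol to +5.1 kcal/mol; this step is one of the counted; it lies within that span. As for a further step of this class, to get the barrier in the conductor-like model of acetonitrile, add 3.0 kcal/mol to the one in the gas phase, plus or minus 2.1 kcal/mol, the span's greatest distance from the median; no error of a continuum model is in that margin, only the spread of the shift; with 2.1 kcal/mol of margin on 3.0 kcal/mol, eight cases of ten share the sign of the shift, while its size runs from +1.4 kcal/mol to +5.1 kcal/mol. This step's barrier by the rule is 3.1 kcal/mol plus 3.0 kcal/mol, which is 6.1 kcal/mol, while the conductor-like model of acetonitrile gives 6.6 kcal/mol, so that 0.5 kcal/mol lies between the two, inside the margin; with nothing added the gap would be 3.5 kcal/mol.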